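I start with the drawing: `COc1ccc([CH:4]=[N+:2]=[N-:9])cc1.C/[CH:8]=[CH:3]\C=O>>COc1ccc([C@H:4]2[N:2]=[N:9][C@H:8](C)[C@@H:3]2C=O)cc1`. C4 carries a hydrogen and a benzene ring, and that ring has a methoxy group on the carbon opposite C4. C4 is bonded to N2, and N2 to N9. N2 carries the formal positive charge and N9 the formal negative one. The other molecule has one double bond between carbons, C3 and C8. C3 carries the aldehyde group. C8 carries the methyl group. Each also keeps one hydrogen.

Now I compare the two sides. C4 ends up bonded to C3, so C4-C3 forms. N9 ends up bonded to C8, so N9-C8 forms. That makes two new bonds. C3-C8 drops to a single bond. C4-N2 drops to a single bond. The product holds a ring of five atoms. I walk round it: C4, N2, N9, C8, C3, and back to C4. The aldehyde group now stands on the ring atom between C4 and C8. The methyl group stands on C8, next to N9. The benzene ring stands on C4, next to N2.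

The step drawn here, read from left to right, is a 1,3-dipolar cycloaddition of a diazo compound to an alkene.

I commit to following the two new bonds, C4-C3 and N9-C8. Before I read any number I fix the terms. Unless something else is named, barriers are counted from the complex of the two partners and given in electronic energy, in the gas phase, at B3LYP-D3(BJ)/def2-SVP. Bond orders are Wiberg bond orders in the IAO basis. Along the path the bonds change in one stage. The transition state has the carbonyl group on C3 s-trans: its oxygen lies on the side of its bond to C3 away from the double bond C3-C8.

Where does the transition state lie? The transition state comes at 46% of the stretch of the path in which the bonds change. I look at C4-C3 and N9-C8 at that place. 46% of the way along the stretch of the path in which the bonds change, the electronic energy at B3LYP-D3(BJ)/def2-SVP in the gas phase lies 16.4 kcal/mol above the complex of the two partners; C4-C3 measures 2.28 Å (bond order 0.30), N9-C8 measures 2.09 Å (0.40). How far have the two forming bonds come there? The two forming bonds have made 36% of their change in bond order at the transition state, on average: by that measure (under 40% early, over 60% late) it is early; where it lies on the way, in per cent of the stretch, is another measure. How high is the barrier? The climb comes out as a 16.4 kcal/mol barrier above the complex of the two partners, in electronic energy at B3LYP-D3(BJ)/def2-SVP in the gas phase. Beside it stands an 18.3 kcal/mol barrier above the complex of the two partners, in electronic energy at ωB97M-V/def2-TZVP//B3LYP-D3(BJ)/def2-SVP in the gas phase.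

I go back to C4-C3 and N9-C8 again. 96% of the way along the stretch of the path in which the bonds change, the electronic energy at B3LYP-D3(BJ)/def2-SVP in the gas phase lies 10.8 kcal/mol below the complex of the two partners; C4-C3 measures 1.69 Å (bond order 0.86), N9-C8 measures 1.57 Å (0.92). The path goes on beyond the point at 96% of that stretch: the energy there is still 7.1 kcal/mol above the minimum at the product end of the path. For the whole step, the calculation gives a reaction energy that comes to -17.9 kcal/mol between the minima at the two ends of the path, in electronic energy at B3LYP-D3(BJ)/def2-SVP in the gas phase. B3LYP-D3(BJ)/def2-SVP puts this step's reaction energy too high: on the same geometries ωB97M-V/def2-TZVP gives -28.1 kcal/mol.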